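All the forecaster could see was a drawing, the list of bonds that change, the level and the medium. It saw no number of the calculation. The step as drawn runs `C[B:2](c1ccccc1F)[CH2:5][C:9]#[N:8]>>C[B:2](c1ccccc1F)[N:8]=[C:9]=[CH2:5]`. As drawn, from left to right, this step is a 1,3 shift of boron from carbon to nitrogen in alpha-boryl nitriles.

On the left, B2 carries three groups: a methyl group, a phenyl ring with fluorine next to the point of attachment, and the methylene carbon C5. C5 is joined to the cyano carbon C9, and C9 ends in N8 through a triple bond. On the right, boron keeps the methyl group and the ring but sits on nitrogen. B2-N8 forms and B2-C5 breaks. The chain of C5, C9 and N8 is drawn with two double bonds on that side.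

The forecaster reasoned that the empty p orbital on boron would accept the lone pair on N8. It thought the electrons of B2-C5 would flow into the carbon chain. The forecaster pictured a cyclic transition state with B2, C5, C9 and N8 all bonded at once. It argued that the methyl group and the ring would leave boron electrophilic enough to lower the cost of making B2-N8. The forecaster expected the ortho fluorine to do little to quench that acidity. It reasoned that the cyclic transition state would cost energy. It also expected some bending of the cyano group before bonding could begin. The forecaster concluded that the barrier would come from the balance of these gains and costs. For the geometry, B2-C5 should be stretched beyond a normal single bond. The forecaster expected B2-N8 to stay longer than its final value. It judged that the transition state should be central.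

The calculation takes over here. Unless something else is named, barriers are counted from the minimum at the reactant end of the path and given in free energy (harmonic, 1 M), in the gas phase, at ωB97M-V/def2-TZVP//B3LYP-D3(BJ)/def2-SVP. The move of boron from carbon to nitrogen costs a 26.4 kcal/mol barrier above the minimum at the reactant end of the path, in free energy (harmonic, 1 M) at ωB97M-V/def2-TZVP//B3LYP-D3(BJ)/def2-SVP in the gas phase. The blind forecast of 24.0 kcal/mol for the barrier in free energy (harmonic, 1 M) above the minimum at the reactant end of the path at ωB97M-V/def2-TZVP//B3LYP-D3(BJ)/def2-SVP in the gas phase came out 2.4 kcal/mol too low. Across the whole step the balance is a reaction energy of -0.8 kcal/mol between the minima at the two ends of the path, in free energy (harmonic, 1 M) at ωB97M-V/def2-TZVP//B3LYP-D3(BJ)/def2-SVP in the gas phase. The path has a single stage.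

Next come the two bonds at boron. The optimised structures show B2-C5 at 1.61 Å at the reactant end of the path, then B2-C5 at 2.09 Å at the transition state. The forecast of 1.95 Å for B2-C5 came out 0.14 Å too short, which counts as a hit. The new bond appears as B2-N8 at 1.41 Å at the product end of the path, and back along the path the calculation has B2-N8 at 1.69 Å at the transition state. The forecast of 1.85 Å for B2-N8 came out 0.16 Å too long.

In what follows, by bond order is meant the Wiberg bond order in the IAO basis, by charge the IAO charge, at B3LYP-D3(BJ)/def2-SVP. A chemist wants to see the electrons as well as the distances. At boron the calculation sets B2 with a charge of 0.33 e at the reactant end of the path beside B2 with a charge of 0.32 e at the transition state. The methylene carbon shows C5 with a charge of -0.41 e at the reactant end of the path beside C5 with a charge of -0.36 e at the transition state. The nitrogen shows N8 with a charge of -0.25 e at the reactant end of the path beside N8 with a charge of -0.26 e at the transition state.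

How far have the bonds come at the top of the climb? The two bonds at boron carry B2-N8 with a bond order of 0.62 and B2-C5 with a bond order of 0.42. The carbon chain carries C5-C9 with a bond order of 1.41 and C9-N8 with a bond order of 2.18. B2-N8 stands at 49% of its change in bond order. B2-C5 stands at 62% of its change in bond order. On average the two forming and breaking bonds stand at 56% of their change in bond order, with a synchronicity of 0.88 at the transition state. The blind forecast that the transition state would be central holds: the transition state is central.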